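The bonds to be made and broken are read off the atom labels of this reaction: `FC(F)(F)c1ccc(-[n:8]2[n:2][n:3][c:1](C(F)(F)F)[n:4]2)cc1>>FC(F)(F)c1ccc([N-:8][N+:4]#[C:1]C(F)(F)F)cc1.[N:2]#[N:3]`. As drawn, from left to right, this step is a loss of dinitrogen from a 2,5-disubstituted tetrazole to a nitrile imine.

Two bonds must break, C1-N3 and N8-N2, and no bond forms between atoms that were apart in the reactant. The reactant is one molecule, and its heart is a tetrazole, a five-membered ring of four nitrogens and one carbon. Going round that ring, N8 is bonded to N2 and N4, N2 to N3, N3 to C1, and C1 to N4. N8 bears a phenyl ring, and that phenyl ring carries a trifluoromethyl group para to N8. C1 is the one ring carbon and bears a second trifluoromethyl group. N2, N3 and N4 carry no substituent at all. The reactant as drawn has no formal charges.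

N2 and N3 are neighbours in the ring, and C1-N3 and N8-N2 are the two bonds that tie this pair to the rest of it. Cutting both frees that pair as a molecule of its own and opens what remains into a chain of C1, N4 and N8, with N4 between the other two. C1-N4 and N2-N3 are ring bonds in the reactant, and neither of them breaks. No bond of either trifluoromethyl group or of the phenyl ring stands among those that change.

Two molecules are drawn on the right. One is dinitrogen, where N2-N3 is a triple bond. The other has no tetrazole ring left: C1-N4 is drawn as a triple bond, N4 bears a formal positive charge, and N8 bears a formal negative charge. The two formal charges cancel, and the molecule is neutral overall.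

Counted from the reactant at its lowest located minimum; in this class one molecule passes through the saddle point; all at B3LYP-D3(BJ)/def2-SVP, geometries and harmonic frequencies too, as an ideal gas at 298.15 K and 1 atm. A Gibbs free energy of activation adds to the electronic barrier the changes in zero-point energy, thermal enthalpy and, times minus the temperature, entropy. In electronic energy 39.1 kcal/mol, in free energy 34.5 kcal/mol: this reaction's correction comes to -4.6 kcal/mol. By itself the entropy term is -1.7 kcal/mol: on one molecule's way to the saddle point, translation and nearly all rotation stay as they were. Four in five of 197 counted reactions of the class show a correction from -5.0 kcal/mol to -4.1 kcal/mol, median -4.7 kcal/mol; here it lies inside that range. What to try on a further reaction of the class: take off 4.7 kcal/mol, allow a margin of 0.6 kcal/mol; at least four cases in five stayed inside that. Here: 34.4 kcal/mol with the median correction, 34.5 kcal/mol by the calculation: 0.1 kcal/mol apart, inside the margin.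

How often such an estimate holds was counted on some computed cases of the class; for further cases it may hold less often.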